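Question: how high is the barrier for the addition of `C=C(C)C#N` to `Brc1ccoc1`, and on what does the number quoted depend?

Read the drawn structures. In `Br[c:2]1[cH:1][cH:4]o[cH:9]1` the five-membered ring holds one oxygen, which is flanked by C4 and C9. The bromine sits on C2, next to C9, while C1 carries only hydrogen. In `C[C:6](C#N)=[CH2:5]` the alkene carbon C6 bears both a methyl group and a cyano group, and C5 is a plain methylene end. C4-C6 forms and C9-C5 forms, giving the oxygen-bridged bicycle `C[C@@:6]1(C#N)[CH2:5][C@@H:9]2O[C@H:4]1[CH:1]=[C:2]2Br`. In the product C1-C2 rises to a double bond, and C6-C5 drops to a single bond. The reacting atoms make a ring of six at the transition state, and the approach is exo.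

The forecaster reasoned that the cyano group would make the alkene a willing partner, and it reasoned that the methyl group on the same carbon would blunt this. The forecaster thought that the bromine would make the ring a somewhat poorer donor. It reasoned that the ring would have to give up its cyclic stabilisation, which should push the barrier up and should leave the step less favourable than for a carbocyclic diene. The product was expected to gain two new single bonds against that price.

For the energies, barriers are counted from the separated molecules; unless something else is named they are given in electronic energy, in the gas phase, at ωB97M-V/def2-TZVP//B3LYP-D3(BJ)/def2-SVP. The saddle point then stands at a barrier in electronic energy above the separated molecules at ωB97M-V/def2-TZVP//B3LYP-D3(BJ)/def2-SVP in the gas phase that comes to 20.2 kcal/mol. On the height of the climb, the blind forecast of 24.0 kcal/mol for the barrier in electronic energy above the separated molecules at ωB97M-V/def2-TZVP//B3LYP-D3(BJ)/def2-SVP in the gas phase lies 3.8 kcal/mol over the calculated value. The bicycle is reached with a -14.8 kcal/mol reaction energy in electronic energy between the separate, relaxed molecules of the two sides at ωB97M-V/def2-TZVP//B3LYP-D3(BJ)/def2-SVP in the gas phase. The blind forecast of -13.0 kcal/mol for the reaction energy in electronic energy between the separate, relaxed molecules of the two sides at ωB97M-V/def2-TZVP//B3LYP-D3(BJ)/def2-SVP in the gas phase lies 1.8 kcal/mol over the calculated value and counts as a hit.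

Now change the kind of energy while keeping the same saddle point. With vibrations included, going from electronic energy to electronic energy with zero-point energy at B3LYP-D3(BJ)/def2-SVP in the gas phase raises the barrier, counted from the separated molecules, by 1.4 kcal/mol. One step on, going from electronic energy to enthalpy at B3LYP-D3(BJ)/def2-SVP in the gas phase moves the barrier, counted from the separated molecules, by 0.8 kcal/mol, which counts as about the same. The free energy is a different matter, and the calculation yields a barrier in free energy (harmonic, 1 atm) above the separated molecules at ωB97M-V/def2-TZVP//B3LYP-D3(BJ)/def2-SVP in the gas phase that comes to 34.7 kcal/mol. Treating the low modes after Grimme leads to a barrier in free energy (low modes after Grimme, 1 atm) above the separated molecules at ωB97M-V/def2-TZVP//B3LYP-D3(BJ)/def2-SVP in the gas phase that comes to 35.2 kcal/mol. The standard state of a free energy fixes the concentration or pressure at which every species is counted, and for dissolved species the convention is one mole per litre instead of one atmosphere. In that convention the harmonic value becomes a barrier in free energy (harmonic, 1 M) above the separated molecules at ωB97M-V/def2-TZVP//B3LYP-D3(BJ)/def2-SVP in the gas phase that comes to 32.8 kcal/mol.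

Last comes the starting point of the count. The two partners can form a complex, and from there one finds a barrier in electronic energy above the complex of the two partners at ωB97M-V/def2-TZVP//B3LYP-D3(BJ)/def2-SVP in the gas phase that comes to 25.2 kcal/mol. In free energy the same zero gives a barrier in free energy (harmonic, 1 atm) above the complex of the two partners at ωB97M-V/def2-TZVP//B3LYP-D3(BJ)/def2-SVP in the gas phase that comes to 29.3 kcal/mol. At the level of the geometry, counted from the complex of the two partners the barrier in electronic energy at B3LYP-D3(BJ)/def2-SVP in the gas phase is 6.5 kcal/mol higher than counted from the separated molecules. One caution: in a basis of this size each partner borrows the other's basis functions once the two are close, which lowers the complex and the transition state by a few kcal/mol against the separated molecules (basis-set superposition).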